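Student: How high is the barrier for splitting the four-membered ring of `O=C1CNC1=O` into two cumulenes, and what does the saddle point look like?

Tutor: Let me begin with what a forecaster thought who saw only the structures and no number. The forecaster reasoned that the bond between the two carbonyl carbons was the weakest of the ring, since neighbouring carbonyl groups should repel each other. It expected that bond to be the more stretched of the two at the saddle point. The forecaster thought the carbon-nitrogen bond to be a more ordinary single bond, and it expected the nitrogen lone pair to help only as the ring opens. The forecaster argued that a four-centre fragmentation should be electronically disfavoured, and it expected the heteroatoms and their lone pairs to bring the barrier below that of an all-carbon ring. The forecaster pictured both breaking bonds as stretched but not severed, so that the transition state should be central.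

Now read the labelled reaction yourself: `O=[C:4]1[C:1](=O)[CH2:8][NH:5]1>>O=[C:1]=[CH2:8].O=[C:4]=[NH:5]`. The ring has four atoms, C4, C1, C8 and N5. C4 and C1 each carry a carbonyl oxygen, C8 is a methylene carbon and N5 bears one hydrogen. Between reactant and products, C4-C1 breaks and C8-N5 breaks. C1 and C8 belong to one product, `C=C=O`. C4 and N5 belong to the other product, `N=C=O`. No new sigma bond forms, and the reacting atoms at the transition state form a ring of four.

What does the geometry of the saddle point look like? The calculation gives C4-C1 at 1.85 Å and C8-N5 at 2.25 Å at the transition state. To say how much bonding remains we need a convention: the charges are IAO charges and the bond orders are of Wiberg's kind, in the IAO basis, at B3LYP-D3(BJ)/def2-SVP on the data set's geometries. On the two breaking bonds: the bond order of C4-C1 at the transition state, 0.46, is larger than that of C8-N5, 0.27. As shares of the change between reactant and products, C4-C1 has made 48% of its change in bond order at the transition state, and C8-N5 has made 73% of its change in bond order. The two ring bonds that are kept appear in the calculation as C8-C1 with a bond order of 1.26 and N5-C4 with a bond order of 1.56. For the pair of breaking bonds as a whole, the two breaking bonds have made 60% of their change in bond order on average.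

Next come the energies, and a word on how they are counted: unless something else is named, an energy here is an electronic energy at B3LYP-D3/TZVP in the gas phase, and a barrier is counted from the reactant as the data set optimised it on its own. The RGD1 data set reports no path followed from this saddle point at a DFT level; it assigned the saddle point to this reaction with a trained classifier; the energies, at B3LYP-D3/TZVP, are the set's own, and the bond orders and charges are ours, at B3LYP-D3(BJ)/def2-SVP on the set's geometries. For the ring opening the calculation gives a 63.0 kcal/mol barrier in electronic energy at B3LYP-D3/TZVP in the gas phase (above the reactant as the data set optimised it on its own). Between the two sides it gives a reaction energy in electronic energy at B3LYP-D3/TZVP in the gas phase (between the molecules of the two sides, each as the data set optimised it on its own) that comes to -0.7 kcal/mol. For the back reaction, in which the two cumulenes close the ring, it gives a reverse barrier of 63.7 kcal/mol in electronic energy at B3LYP-D3/TZVP in the gas phase (above the separate products, each as the data set optimised it on its own).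

That leaves the verdicts, item by item. On the bond between the carbonyl carbons: the blind forecast of 2.10 Å for C4-C1 at the transition state was 0.25 Å too long. On the carbon-nitrogen bond: the forecast of 1.95 Å for C8-N5 was 0.30 Å too short. On the position of the saddle point: the blind forecast that the transition state would be central does not hold: this is a late transition state. On the height of the barrier: the blind forecast of 45.0 kcal/mol for the barrier in electronic energy at B3LYP-D3/TZVP in the gas phase (above the reactant as the data set optimised it on its own) was 18.0 kcal/mol too low.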